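On first seeing the two drawings, the forecaster thought of a small lactone ring opening out into a roomier ring. Let us put both on the board. The reactant is `N[C:6](=[O:9])[CH:8]1O[C:3]1=O`: a three-membered ring made of C8, an oxygen and the carbonyl carbon C3, with an amide group hanging from C8 through C6, and O9 as the amide oxygen. The product is `N[c:6]1[o:9][c:3](=O)o[cH:8]1`, a five-membered ring in which C3 now sits between two oxygens. Reading one drawing against the other, C3-C8 breaks and C3-O9 forms. C3 leaves carbon and lands on oxygen, and the reacting atoms C3, C8, C6 and O9 close a ring of four at the saddle point.

The forecaster reasoned that the amino group should make O9 fairly nucleophilic, and that O9 would swing toward C3 while the ring bond stretches. It reasoned that the step should release a great deal of energy, and that a step of that kind should have an easy climb. The forecaster thought the short distance between O9 and its target would help as well. Against that, it expected an awkward angle of approach to the carbonyl carbon and a twisted amide to keep some cost in place. For the geometry, the forecaster pictured the breaking bond stretched well past its normal length, and it expected the forming bond to be still long, since it thought oxygen attack on a carbonyl carbon develops late in the approach. The forecaster judged both bonds to be roughly midway, so it expected a central transition state.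

Now we go through the computed path, geometry before energy. We take the new bond to start with: the optimised saddle point has C3-O9 at 1.92 Å at the transition state, on the way to C3-O9 at 1.38 Å at the product end of the path. The blind forecast of 2.00 Å for C3-O9 at the transition state was 0.08 Å too long, which counts as a hit. Then the old ring bond, which begins as C3-C8 at 1.46 Å at the reactant end of the path and stands as C3-C8 at 1.86 Å at the transition state. On this second distance, the forecast of 1.95 Å for C3-C8 was 0.09 Å too long, which counts as a hit.

How far have the two bonds come electronically? A word on definitions before we look: charges are IAO charges and bond orders are Wiberg bond orders in the IAO basis, at B3LYP-D3(BJ)/def2-SVP. In these terms the saddle point shows C3-O9 with a bond order of 0.34 at the transition state and C3-C8 with a bond order of 0.33. Translated into progress, C3-O9 has made 34% of its change in bond order, while C3-C8 has made 64% of its change in bond order. For the pair, the two forming and breaking bonds have made 49% of their change in bond order on average. Regarding the place of the saddle point along the path, the blind forecast that the transition state would be central holds: this is a central transition state.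

What remains is the height of the climb. Our convention for energies: what follows is electronic energy at ωB97M-V/def2-TZVP on geometries from B3LYP-D3(BJ)/def2-SVP in the gas phase wherever nothing else is named, with each barrier counted from the minimum at the reactant end of the path. The end points are separated by a -14.0 kcal/mol reaction energy in electronic energy between the minima at the two ends of the path at ωB97M-V/def2-TZVP//B3LYP-D3(BJ)/def2-SVP in the gas phase. Between them the calculation finds a 36.6 kcal/mol barrier in electronic energy above the minimum at the reactant end of the path at ωB97M-V/def2-TZVP//B3LYP-D3(BJ)/def2-SVP in the gas phase. Set against that number, the blind forecast of 16.0 kcal/mol for the barrier in electronic energy above the minimum at the reactant end of the path at ωB97M-V/def2-TZVP//B3LYP-D3(BJ)/def2-SVP in the gas phase was 20.6 kcal/mol too low.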